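The question is what the step `CN/[CH:4]=[NH+:9]\[CH2-:7].[CH4:3]>>CN[CH2:4][NH:9][CH2:7][CH3:3]` does to C7-C3, C4-H3, C3-H3 and C4-N9, and what barrier the calculation gives it. A carbon-carbon bond forms, a carbon-hydrogen bond forms, a carbon-hydrogen bond breaks and a carbon-nitrogen double bond becomes a single bond: this step and the other members of its class, steps that start from two molecules, taken from a public data set and computed anew, share this pattern of bonds. In the steps of one class the same bonds change and the same ones share an atom; the members have at most 10 non-hydrogen atoms. The bonds to be made are C7-C3 and C4-H3, each a new bond, while C3-H3 breaks and C4-N9 drops to a single bond. C3-H3 is one of the four carbon-hydrogen bonds of methane, `[CH4:3]`, the smaller of the two molecules. Its carbon C3 ends up on C7, and its hydrogen H3 ends up on C4. The other molecule, `CN/[CH:4]=[NH+:9]\[CH2-:7]`, is an open chain with no ring. C4 bears one hydrogen and a methylamino group, and it is double-bonded to N9. N9 carries one hydrogen and the formal positive charge. Its remaining neighbour is C7, a methylene end with the formal negative charge. The two formal charges stand on adjacent atoms, and the molecule as drawn is neutral overall. In the product, `[CH3:3][CH2:7][NH:9][CH2:4]NC`, C7 and C3 make up an ethyl group on N9, which keeps its hydrogen and has lost its formal charge. C4 is now a methylene carbon bearing the former H3 and its original hydrogen, and it stands between N9 and the methylamino nitrogen.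

Electronic energies in the gas phase, barriers from the separated molecules; both levels on geometries from B3LYP-D3(BJ)/def2-SVP. From B3LYP/def2-SVP to B3LYP-D3(BJ)/def2-SVP this step's barrier goes from 38.3 kcal/mol to 34.3 kcal/mol: by -4.0 kcal/mol. The 78 steps of its class computed alike show -5.6 kcal/mol in the median for that change, eight of ten between -7.5 kcal/mol and -4.2 kcal/mol: this step lies over the upper end of that span. The barrier at B3LYP-D3(BJ)/def2-SVP of a next step computed alike is estimated by its barrier at B3LYP/def2-SVP with the class's median added, give or take 1.9 kcal/mol: the sum lay that near in eight of ten or more of the steps counted. This step's own barriers, 38.3 kcal/mol at B3LYP/def2-SVP and 34.3 kcal/mol at B3LYP-D3(BJ)/def2-SVP, differ by 4.0 kcal/mol; the sum with the median, 32.7 kcal/mol, is 1.6 kcal/mol off, within the allowance; that allowance is the span's longer side from the median: a step can lie beyond the end nearer the median and within the allowance. This step is one of the 78 steps counted.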